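`[H]/N=[C:7](\C(C)=O)[C:9](=[O:5])[NH2:6]`

Three groups sit on C7 in `[H]/N=[C:7](\C(C)=O)[C:9](=[O:5])[NH2:6]>>[O+:5]#[C-:9].[H]/N=[C:7](\C(C)=O)[NH2:6]`: an imine nitrogen that bears one hydrogen, an acetyl group, and the carbonyl carbon C9 of a primary amide. C9 carries the carbonyl oxygen O5 and the amino nitrogen N6, which bears two hydrogens. Steps of two public data sets, computed anew, with the same pattern of forming, breaking and order-changing bonds between the same elements make up its class. The reactant `[H]/N=[C:7](\C(C)=O)[C:9]([NH2:6])=[O:5]` is an open-chain molecule with no formal charge on any atom. C7 and C9 are each drawn with a double bond to a heteroatom, the imine nitrogen on C7 and O5 on C9, and the single bond C9-C7 joins them. N6 stands one bond away from C9 and two bonds away from C7. The acetyl group and the imine nitrogen carry no labels in the reacting set; both are attached to C7 on each side of the arrow, and no bond to hydrogen changes. Four labelled atoms take part: C7, C9, O5 and N6. One molecule enters the step and two leave it. The new bond C7-N6 forms, while C9-C7 breaks and C9-N6 breaks, and C9-O5 rises to a triple bond. At the saddle point, C7, C9 and N6 form a three-membered ring, and C9-O5 lies outside it. The products are carbon monoxide, `[C-:9]#[O+:5]`, in which C9 bears O5 alone, with a formal negative charge on C9 and a formal positive charge on O5, and the amidine `[H]/N=[C:7](/[NH2:6])C(C)=O`, in which C7 now bears N6 in place of C9. Gas phase, electronic energies, barriers from the minimum at the reactant end of the path; the geometries come from B3LYP-D3(BJ)/def2-SVP. +0.7 kcal/mol: by so much this step's barrier moves from M06-2X/def2-TZVP, 92.7 kcal/mol, to ωB97M-V/def2-TZVP, 93.4 kcal/mol. In its class, 58 steps computed alike, the same change comes to +0.1 kcal/mol in the median and to between -0.9 kcal/mol and +0.8 kcal/mol in eight of ten: this step lies inside that span. The class's median move, +0.1 kcal/mol, is small: what counts on a next step of this class computed alike is the allowance: the barrier at M06-2X/def2-TZVP with the median added came within 1.0 kcal/mol of the barrier at ωB97M-V/def2-TZVP in eight of ten or more of these steps. For this step the sum is 92.8 kcal/mol and the barrier at ωB97M-V/def2-TZVP 93.4 kcal/mol: 0.6 kcal/mol apart, within the allowance; with nothing added the two barriers lie 0.7 kcal/mol apart; this step is one of the 58 steps counted.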